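On seeing `C[C:9](=O)[C@H:3]1[N:2](C)[CH2:1]1` and `C[C:9](=O)[N:2](C)[CH:3]=[CH2:1]`, the forecaster thought of an acetyl group handed from a ring carbon to the neighbouring ring nitrogen. The drawn structures show a three-membered ring of C1, N2 and C3, with the acetyl carbon C9 on C3 and a methyl group on N2. Between reactant and product N2-C9 forms. C3-C9 breaks. N2-C1 breaks, which opens the ring, and C1-C3 rises to a double bond. No atom leaves, and the product is one molecule.

The forecaster pictured a saddle point in which C9 would bridge C3 and N2, held by two partial bonds. It reasoned that the nitrogen lone pair could push into the carbonyl carbon as the new bond forms, and that this should ease the shift. It reasoned also that the bridged arrangement would be costly, because the carbonyl group would give up some of its conjugation while shared between two atoms. The forecaster expected the opening of the ring and the new amide to place the product below the reactant, and it expected this driving force to keep the barrier from being greater than its guess. For the geometry, the forecaster expected both partial bonds to C9 to be stretched to the same length. It reasoned that a bridging ring would force partial bonding on both sides at once, so that the transition state should be central.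

The geometry comes next. In the reactant the calculation gives C3-C9 measuring 1.50 Å in the reactant as the data set optimised it and N2-C1 measuring 1.45 Å. The saddle point, in which the reacting atoms form a ring of four atoms, shows N2-C9 at 1.61 Å and C3-C9 at 1.59 Å and N2-C1 at 2.11 Å at the transition state. Its vibrational analysis gives a single imaginary frequency of 735i cm-1. In the product the calculation gives N2-C9 measuring 1.40 Å in the product as the data set optimised it.

How far has each bond come at the saddle point? For what follows, the charges are IAO charges and the bond orders are of Wiberg's kind, in the IAO basis, at B3LYP-D3(BJ)/def2-SVP on the data set's geometries. The calculation gives an N2-C9 bond order of 0.68 at the transition state and a C3-C9 bond order of 0.75. For the ring bond and its neighbour it gives an N2-C1 bond order of 0.37 and a C1-C3 bond order of 1.39. Expressed as shares of the whole change, N2-C9 stands at 59% of its change in bond order, and C3-C9 stands at 24% of its change in bond order. For the ring bond, N2-C1 stands at 67% of its change in bond order. At the transition state, C3-C9 is less advanced than N2-C9, and at the transition state, C3-C9 is less advanced than N2-C1. Over all of them, on average the three forming and breaking bonds stand at 50% of their change in bond order at the transition state. The charges at the migrating carbon are given as a charge of 0.38 e on C9 in the reactant as the data set optimised it and a charge of 0.38 e on C9 at the transition state.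

The question of height remains. Throughout, energies are given in electronic energy with zero-point energy at B97-D3/def2-mSVP in the gas phase, unless something else is named, and a barrier is counted from the reactant as the data set optimised it. The energies at B97-D3/def2-mSVP are those of the data set of Grambow, Pattanaik and Green; the set checked that the motion of the imaginary mode fits the bonds that change and reports no path followed down from the saddle point; bond orders, charges and any energy named at B3LYP-D3(BJ)/def2-SVP are ours, on the data set's geometries. For the forward step the calculation gives a barrier of 66.9 kcal/mol in electronic energy with zero-point energy at B97-D3/def2-mSVP in the gas phase (above the reactant as the data set optimised it). Between the two sides it gives a reaction energy of -22.7 kcal/mol in electronic energy with zero-point energy at B97-D3/def2-mSVP in the gas phase (between the two sides as the data set optimised them). For the back reaction it gives a reverse barrier of 89.6 kcal/mol in electronic energy with zero-point energy at B97-D3/def2-mSVP in the gas phase (above the product as the data set optimised it).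

The verdicts can now be taken item by item. On the height: the blind forecast of 38.0 kcal/mol for the barrier in electronic energy with zero-point energy at B97-D3/def2-mSVP in the gas phase (above the reactant as the data set optimised it) came out 28.9 kcal/mol too low. On the new bond to nitrogen: the blind forecast of 1.95 Å for N2-C9 at the transition state came out 0.34 Å too long. On the bond that the acetyl group gives up: the forecast of 1.95 Å for C3-C9 came out 0.36 Å too long. On the position of the saddle point: the blind forecast that the transition state would be central holds: the saddle point is central.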